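Let us put on the board what the forecaster could see, and what not. It had the two drawn structures, the list of bonds that change, the method and the medium. It had no geometry of the saddle point and no energy.

The reactant is `N[CH:1]=[C:4]=[N:7][CH2:9][CH3:3]`, the product `N[C@@H:1]([C:4]#[N:7])[CH2:3][CH3:9]`. In the reactant an ethyl group hangs on N7 through C9, and its methyl carbon C3 carries H3. In the product the same two carbons are attached to C1 through C3, and the former H3 stands on C9. So four bonds are at stake. C3-H3 breaks and C9-N7 breaks. C9-H3 forms and C3-C1 forms. The reacting atoms make a ring of six at the transition state.

Now the forecaster's reasoning. The forecaster pictured the ethyl group leaving nitrogen as an ethylene-like fragment, and it thought that H3 would be handed between the two carbons while C3 bonds to C1. The forecaster reasoned that four bonds changing at once, two of them strong bonds to carbon, should make the step slow. It thought that the chain would have to bend its methyl hydrogen back toward C9 at some cost, and it expected the barrier to reflect that. The forecaster judged the product to be the more stable side, since it reasoned that a cyano group and a new carbon-carbon bond would replace the cumulated system. From that it expected a balanced transition state, and with the heavy-atom changes thought to be partly advanced it guessed a central one. The forecaster reasoned that a hydrogen handed between two alike carbons should sit almost symmetrically, and it expected the breaking bond to be the slightly shorter of the two.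

We turn to the geometry. The calculation gives C3-H3 at 1.09 Å in the reactant as the data set optimised it and C9-N7 at 1.46 Å. At the saddle point it gives 1.29 Å for C3-H3 and 2.18 Å for C9-N7 and 1.37 Å for C9-H3 and 2.37 Å for C3-C1 at the transition state. The vibrational analysis there gives a single imaginary frequency of 1215i cm-1. On the other side the calculation gives C9-H3 at 1.09 Å in the product as the data set optimised it and C3-C1 at 1.53 Å.

How far has each bond changed? A word on terms: by bond order is meant the Wiberg bond order in the IAO basis, by charge the IAO charge, at B3LYP-D3(BJ)/def2-SVP on the data set's geometries. On the two breaking bonds: C3-H3 stands at 48% of its change in bond order at the transition state, and C9-N7 stands at 70% of its change in bond order. On the two forming bonds: C9-H3 stands at 41% of its change in bond order, and C3-C1 stands at 27% of its change in bond order. For the set of four, on average the four forming and breaking bonds stand at 47% of their change in bond order. The unsaturated backbone shows a bond order of 2.46 for C4-N7 and a bond order of 1.39 for C1-C4. For the hydrogen itself the calculation gives 0.14 e on H3 in the reactant as the data set optimised it and 0.21 e on H3 at the transition state.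

Now we need energies, and a convention: energies are given in electronic energy at ωB97X-D3/def2-TZVP in the gas phase, unless something else is named, and a barrier is counted from the reactant as the data set optimised it. The energies at ωB97X-D3/def2-TZVP are those of the data set of Grambow, Pattanaik and Green; the set checked that the motion of the imaginary mode fits the bonds that change and reports no path followed down from the saddle point; bond orders, charges and any energy named at B3LYP-D3(BJ)/def2-SVP are ours, on the data set's geometries. The data set lists this step in the opposite direction: the side told here as the reactant is the one that it lists as the product, and the barrier told here is counted from the data set's own energies of the saddle point and of that side. For the climb the calculation gives a barrier in electronic energy at ωB97X-D3/def2-TZVP in the gas phase (above the reactant as the data set optimised it) that comes to 74.1 kcal/mol. Between the two sides it gives a -31.8 kcal/mol reaction energy in electronic energy at ωB97X-D3/def2-TZVP in the gas phase (between the two sides as the data set optimised them). The way back has a 106.0 kcal/mol reverse barrier in electronic energy at ωB97X-D3/def2-TZVP in the gas phase (above the product as the data set optimised it).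

That leaves the verdicts, one at a time. On the barrier: the blind forecast of 58.0 kcal/mol for the barrier in electronic energy at ωB97X-D3/def2-TZVP in the gas phase (above the reactant as the data set optimised it) was 16.1 kcal/mol too low. On the character of the saddle point: the blind forecast that the transition state would be central holds: the transition state is central. On the breaking bond to hydrogen: the blind forecast of 1.33 Å for C3-H3 at the transition state was 0.04 Å too long, which counts as a hit. On the forming bond to hydrogen: the forecast of 1.40 Å for C9-H3 was 0.03 Å too long, which counts as a hit.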